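Which bonds change when this ring comes apart, and how high is the barrier? Start with the groups on the reacting atoms in the drawing: `O=[c:6]1[o:4][c:1](-c2ccc(OC(F)(F)F)o2)[n:8][s:7]1>>O=[C:6]=[O:4].FC(F)(F)Oc1ccc([C:1]#[N+:8][S-:7])o1`. The step drawn here, read from left to right, is a loss of carbon dioxide from a 1,3,4-oxathiazol-2-one to a nitrile sulfide.

The reactant, `O=[c:6]1[o:4][c:1](-c2ccc(OC(F)(F)F)o2)[n:8][s:7]1`, is built on a five-membered ring. Walk round it from the carbonyl carbon. C6 carries an oxygen outside the ring and has O4 on one side and S7 on the other. O4 is joined to C1, C1 is joined to N8, and N8 is joined to S7, which closes the ring. C6 is thus flanked by two different heteroatoms, and C1 by oxygen and nitrogen.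

C1 also bears the one substituent of the ring, a furan attached through a carbon next to the furan oxygen. The other carbon next to that oxygen carries a trifluoromethoxy group, in which an oxygen links the furan to a carbon bearing three fluorines. Neither N8 nor S7 carries a substituent, and neither does O4.

Now the changes. Two ring bonds break in this step: C1-O4 breaks, and S7-C6 breaks. The ring is then open at two places, and its five atoms are shared between two molecules. The piece holding C6 and O4 leaves with the carbonyl oxygen as carbon dioxide, in which C6 bears two double bonds, one of them to O4. The other product keeps the bond between nitrogen and sulfur, `FC(F)(F)Oc1ccc([C:1]#[N+:8][S-:7])o1`, and it is new in one respect: C1 is triply bonded to N8 and bears the furan, N8 carries a formal positive charge, and S7 is a terminal sulfur with a formal negative charge.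

Counted from the reactant at its lowest located minimum; in this class one molecule passes through the saddle point; all at B3LYP-D3(BJ)/def2-SVP, geometries and harmonic frequencies too, as an ideal gas at 298.15 K and 1 atm. The Gibbs free energy of activation is the electronic barrier plus the changes in zero-point energy and thermal enthalpy, plus the entropy term, which is minus the temperature times the change in entropy. The barrier goes from 35.5 kcal/mol in electronic energy to 31.7 kcal/mol in free energy: by -3.8 kcal/mol. One molecule keeps its translation and nearly all its rotation: the entropy term alone comes to -2.2 kcal/mol. 197 reactions counted for the class: a median correction of -3.4 kcal/mol, four in five between -4.0 kcal/mol and -2.9 kcal/mol; here it lies inside that range. Taking 3.4 kcal/mol off the electronic barrier of each of these reactions gave the one in free energy to within 0.6 kcal/mol in at least four cases in five: the margin to keep. Here: 32.1 kcal/mol with the median correction, 31.7 kcal/mol by the calculation: 0.4 kcal/mol apart, inside the margin. On the same geometries the more reliable ωB97M-V/def2-TZVP gives this step an electronic barrier of 43.7 kcal/mol.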